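Student: When someone quotes "the barrier" of this cycloaddition, what number do they mean?

Tutor: Let us start with the structures as drawn. The diene `C[C:7]1=[CH:6][CH:1]=[CH:8]C1` is a five-membered ring, and its diene carbons are C7, C6, C1 and C8. C7 bears a methyl group, while C8 bears only hydrogen and sits next to the ring's methylene group. In `[CH2:9]=[CH:4]C#N` the cyano group stands on C4, and C9 is a plain methylene end. C7-C4 forms and C8-C9 forms, which gives the bicyclic product `C[C@@:7]12[CH:6]=[CH:1][C@@H:8]([CH2:9][C@@H:4]1C#N)C2`. C7-C6, C1-C8 and C4-C9 each drop to a single bond, and C6-C1 rises to a double bond. At the transition state the reacting atoms make a ring of six atoms, in the exo arrangement.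

Before any number, here is what one would expect from the drawing alone. The forecaster reasoned that the cyano group makes the alkene a good acceptor for this diene. It reasoned that a diene already locked in the right shape by its ring should need little reorganisation on approach, so the climb should be an easy one for a thermal cycloaddition. For the reaction energy, the forecaster argued that trading two pi bonds for two sigma bonds should release much energy, and it thought that the bicyclic frame would take some of that gain back.

Now the convention: what follows is electronic energy at ωB97M-V/def2-TZVP on geometries from B3LYP-D3(BJ)/def2-SVP in the gas phase wherever nothing else is named, with each barrier counted from the separated molecules. The saddle point then stands at a 12.4 kcal/mol barrier in electronic energy above the separated molecules at ωB97M-V/def2-TZVP//B3LYP-D3(BJ)/def2-SVP in the gas phase. On this height, the blind forecast of 16.5 kcal/mol for the barrier in electronic energy above the separated molecules at ωB97M-V/def2-TZVP//B3LYP-D3(BJ)/def2-SVP in the gas phase came out 4.1 kcal/mol too high. The product side comes out with a reaction energy of -32.0 kcal/mol in electronic energy between the separate, relaxed molecules of the two sides at ωB97M-V/def2-TZVP//B3LYP-D3(BJ)/def2-SVP in the gas phase. The blind forecast of -26.0 kcal/mol for the reaction energy in electronic energy between the separate, relaxed molecules of the two sides at ωB97M-V/def2-TZVP//B3LYP-D3(BJ)/def2-SVP in the gas phase came out 6.0 kcal/mol too high.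

The starting point of the count is the next choice. The two partners form a complex on their way in, and from there the calculation finds a 17.3 kcal/mol barrier in electronic energy above the complex of the two partners at ωB97M-V/def2-TZVP//B3LYP-D3(BJ)/def2-SVP in the gas phase. At the geometry's own level, counted from the complex of the two partners the barrier in electronic energy at B3LYP-D3(BJ)/def2-SVP in the gas phase is 6.8 kcal/mol higher than counted from the separated molecules. One caution: in a basis of this size each partner borrows the other's basis functions once the two are close, which lowers the complex and the transition state by a few kcal/mol against the separated molecules (basis-set superposition).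

Then comes the level of theory on the same geometries: keeping the structures of the saddle point and of the minima on both sides as B3LYP-D3(BJ)/def2-SVP gave them, the barrier in electronic energy above the separated molecules in the gas phase is 6.3 kcal/mol at B3LYP-D3(BJ)/def2-SVP, 9.9 kcal/mol at B3LYP-D3(BJ)/def2-TZVP, 8.4 kcal/mol at M06-2X/6-31G(d), 10.1 kcal/mol at ωB97X-D/def2-SVP and 12.4 kcal/mol at ωB97M-V/def2-TZVP. Taken one by one, set against B3LYP-D3(BJ)/def2-SVP, B3LYP-D3(BJ)/def2-TZVP//B3LYP-D3(BJ)/def2-SVP raises the barrier, counted from the separated molecules, by 3.6 kcal/mol, both in electronic energy in the gas phase. Likewise, set against B3LYP-D3(BJ)/def2-SVP, M06-2X/6-31G(d)//B3LYP-D3(BJ)/def2-SVP raises the barrier, counted from the separated molecules, by 2.0 kcal/mol, both in electronic energy in the gas phase, and set against B3LYP-D3(BJ)/def2-SVP, ωB97X-D/def2-SVP//B3LYP-D3(BJ)/def2-SVP raises the barrier, counted from the separated molecules, by 3.8 kcal/mol, both in electronic energy in the gas phase.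

The medium is the remaining setting. For acetonitrile, going from the gas phase to the SMD (solvation model based on density) continuum model of acetonitrile at B3LYP-D3(BJ)/def2-SVP, in electronic energy, moves the barrier, counted from the separated molecules, by 0.6 kcal/mol, which counts as about the same. For toluene, going from the gas phase to the SMD (solvation model based on density) continuum model of toluene at B3LYP-D3(BJ)/def2-SVP, in electronic energy, moves the barrier, counted from the separated molecules, by 0.9 kcal/mol, which counts as about the same.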